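`CCc1ccc[n:9][c:1]1[N:2]=[N+:4]=[N-:6]>>CCc1ccc[n:9]2[c:1]1[n:2][n:4][n:6]2`

`CC(=O)OCc1ccc[n:9][c:1]1[N:2]=[N+:4]=[N-:6]>>CC(=O)OCc1ccc[n:9]2[c:1]1[n:2][n:4][n:6]2`

Read from left to right, both reactions drawn here are of one class: each is an azide-tetrazole ring closure.

In both the ethyl member and the acetoxymethyl member, the reactant is a pyridine with an azide group on C1, the ring carbon bonded directly to the ring nitrogen N9. The azide chain runs from C1 through N2 and N4 to the terminal atom N6; N4 carries the formal positive charge and N6 the formal negative charge. The ring nitrogen and the azide end belong to one molecule, so the reaction is intramolecular. The one new bond is N9-N6, which closes a ring, and no bond breaks. C1-N2, a single bond in the reactant, gains double-bond character in the product. The new ring has five atoms, N9, C1, N2, N4 and N6, and shares N9 and C1 with the six-membered ring. The members differ in one group, which stands on the ring carbon bonded to C1. In the ethyl member this group is a two-carbon chain; in the acetoxymethyl member it is a methylene carbon bonded to the ring and to the oxygen of an acetate ester. The group thus sits next to C1 and two ring bonds from N9, and none of its atoms gains a bond. Each product is a tetrazole fused to the pyridine ring, has no formal charges as drawn, and keeps its group on the same ring carbon.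

Gaps of 1.0 kcal/mol or less are left uncalled; a barrier means, for both members, the height above the reactant at its lowest located minimum; no structure is optimised anew in the solvent model: the geometries are the gas-phase ones; electronic energy and the level B3LYP-D3(BJ)/def2-SVP apply to every barrier here. In the gas phase one finds a barrier of 19.5 kcal/mol for the ethyl member and of 20.6 kcal/mol for the acetoxymethyl member, a gap of 1.1 kcal/mol with the ethyl member as the lower. The barriers in a conductor-like polarizable continuum model of acetonitrile are 18.5 kcal/mol for the ethyl member and 18.8 kcal/mol for the acetoxymethyl member; with 0.3 kcal/mol between the two, the barriers are too close to call. The barriers move by -1.0 kcal/mol for the ethyl member and by -1.8 kcal/mol for the acetoxymethyl member between the gas phase and the conductor-like model of acetonitrile; taken as the acetoxymethyl member's barrier less the ethyl member's, the gap is +1.1 kcal/mol in the gas phase and +0.3 kcal/mol in the conductor-like model of acetonitrile, a move of 0.8 kcal/mol. Over 424 counted pairs, made of 368 reactions of this class, 1.0 kcal/mol is the median size of a barrier's move and 0.3 kcal/mol that of a gap's; eight of ten gaps move by 0.5 kcal/mol or less; the order that is called in the gas phase, in 82 pairs, stands in the conductor-like model of acetonitrile in 59, is turned round in none and is too close to call in 23; the count takes in this pair too. For a further pair of this class, what the gap is in the gas phase serves as the estimate in the conductor-like model of acetonitrile, and eight of ten stay within 0.5 kcal/mol of that; a single barrier is another matter: its median move, 1.0 kcal/mol, is at least twice the gap's, 0.3 kcal/mol; none of these numbers says how accurate the continuum model is. This pair's gap moves by 0.8 kcal/mol, beyond the allowance of 0.5 kcal/mol; the pair's order, called in the gas phase, comes too close to call in the conductor-like model of acetonitrile.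

How often such an estimate holds was counted on some computed cases of the class; for further cases it may hold less often.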